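`O([C@@H]([C@H]1O[C@@H](n2c([nH]c(cc2)=O)=O)[C@H:7]([C@@H:6]1OC)[O:3][C:1](=[O:5])C)C(N)=O)[C@@H]1[C@@H](O)[C@@H](O)C=C(C(=O)N[C@@H]2C(NCCCC2)=O)O1`

What barrier, and which lengths of C7-O3 and C6-H6 at the saddle, belong to the step `O([C@@H]([C@H]1O[C@@H](n2c([nH]c(cc2)=O)=O)[C@H:7]([C@@H:6]1OC)[O:3][C:1](=[O:5])C)C(N)=O)[C@@H]1[C@@H](O)[C@@H](O)C=C(C(=O)N[C@@H]2C(NCCCC2)=O)O1>>O=c1[nH]c(=O)n(cc1)[C@@H]1O[C@H]([C@H](O[C@H]2OC(=C[C@@H]([C@@H]2O)O)C(=O)N[C@@H]2C(=O)NCCCC2)C(N)=O)[C:6](OC)=[CH:7]1.[C:1](C)([OH:5])=[O:3]`?

The forecaster saw the structures and the bonds that change, and it saw no number of the calculation. As drawn, the step is a loss of acetic acid from an acetate. In the reactant, C6 carries the methoxy group and H6. C7 carries the acetate through O3. C1 is the acetate carbon and is bonded to O3 and O5. In the products, C6 and C7 are joined by a double bond, and the former H6 sits on O5 of acetic acid. O5-H6 forms, while C7-O3 and C6-H6 break, and C1-O3 becomes a double bond as C1-O5 becomes a single bond.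

The forecaster reasoned that O5 would remove H6 from C6 while C7-O3 would break. The forecaster thought that H6 lay on the same face as O3. It expected C7-O3 to stretch well ahead of the hydrogen transfer. It argued that this would leave C7 with partial cationic character and the acetate with partial anionic character. That separation of charge should be costly. The forecaster reasoned that C7 would be a poor site for positive charge because it neighboured the ring carbon bearing the ring oxygen and the uracil nitrogen. It thought that the methoxy group on C6 would withdraw electrons inductively. Both features should raise the barrier slightly. The forecaster argued that the methoxy group would also stabilise the developing enol ether double bond and that the ring geometry would help. It concluded that the barrier would come close to that of an ordinary secondary acetate. It expected C7-O3 to be far stretched at the saddle point. It expected H6 to be shared between C6 and O5 and to sit somewhat closer to C6.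

Energies and geometries were computed with the neural network potential OrbMol v2. The potential was trained to match ωB97M-V with def2-TZVPD. A small network taught on like steps at the potential's target DFT level corrected each electronic energy. Gas-phase electronic energy is meant, counted from the starting minimum. The step as drawn has an energy change of 5.9 kcal/mol between the path's two minima, where the products stay together as one complex. The climb comes out as a 56.3 kcal/mol barrier, and the blind forecast of 46.0 kcal/mol for the barrier ended up 10.3 kcal/mol too low. The barrier comes from one initial conformer.

Wiberg bond orders were computed with GFN2-xTB. The acetate carbon carries a C1-O5 bond order of 1.36 at the transition state beside an O3-C1 bond order of 1.50. The ring bond between the two reacting carbons has a C6-C7 bond order of 1.35. At O5 the saddle point has an O5-H6 bond order of 0.45 and O5-H6 measuring 1.23 Å at the saddle. The acetic acid shows an O5-H6 distance of 0.97 Å at the product end of the path.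

Between C7 and O3 stands a C7-O3 bond order of 0.32 at the saddle point. The same pair of atoms shows C7-O3 of length 1.43 Å in the path's first minimum and C7-O3 measuring 1.97 Å at the saddle. The forecast of 2.15 Å for C7-O3 proved 0.18 Å too long.

C6 and H6 share a C6-H6 bond order of 0.37. Their distances are C6-H6 measuring 1.09 Å in the path's first minimum and C6-H6 measuring 1.38 Å at the saddle point. For the carbon-hydrogen distance, the forecast of 1.28 Å for C6-H6 lay 0.10 Å too short. The guess that H6 would sit closer to C6 did not hold, as it lies closer to O5 at the saddle. Electronic energies contain no zero-point energy, while a hydrogen moves in this step.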